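I start at the reactant end, with nothing changed yet. I have two molecules. One is `[CH:7]#[N+:8][CH2-:9]`, a chain of three atoms: C7, then N8 with a formal positive charge, then C9 with a formal negative charge. The other is `C[C:4](C)=[CH:5]C=O`. Its carbon-carbon double bond joins C4 and C5. C4 carries two methyl groups. C5 carries one hydrogen and the aldehyde group.

Now the product, `C[C:4]1(C)[CH:7]=[N:8][CH2:9][C@@H:5]1C=O`. I count its ring: C4, C7, N8, C9, C5. Five atoms. I read off what has to happen. C7-C4 forms. C9-C5 forms. C4-C5 drops to a single bond. C7-N8 drops from a triple to a double bond. That gives me the bookkeeping. The whole change is `[CH:7]#[N+:8][CH2-:9].C[C:4](C)=[CH:5]C=O>>C[C:4]1(C)[CH:7]=[N:8][CH2:9][C@@H:5]1C=O`.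

What is still open? Where on the path does the top of the energy lie? How high is it? Do the two new bonds change together or one after the other? Is there one stage or are there two?

I need conventions, then I can walk. On bonds: by bond order is meant the Wiberg bond order in the IAO basis. On energies: what follows is electronic energy at B3LYP-D3(BJ)/def2-SVP in the gas phase wherever nothing else is named, with each barrier counted from the complex of the two partners.

I walk forward and stop on the climb. I look at the two gaps between the molecules, the one at the dimethyl end and the one at the aldehyde end. In the calculation, at 24% of the stretch of the path in which the bonds change the electronic energy at B3LYP-D3(BJ)/def2-SVP in the gas phase is 6.7 kcal/mol above the complex of the two partners, with C7-C4 at 2.28 Å (bond order 0.25), C9-C5 at 2.82 Å (0.11).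

The next thing to settle is where the top is. The computed path answers that the transition state lies at 28% of the stretch of the path in which the bonds change. I ask how this place counts on the scale of bond change, and judged by how far the bond changes have come, the transition state is early. I ask which gap has closed further there, and C7-C4 is further along than C9-C5 at the transition state. This transition state has the aldehyde's carbonyl group s-cis to the reacting C4-C5 double bond.

How high is it? The path's own top is a barrier of 6.8 kcal/mol in electronic energy above the complex of the two partners at B3LYP-D3(BJ)/def2-SVP in the gas phase. A single-point energy on the same geometry yields a barrier of 8.1 kcal/mol in electronic energy above the complex of the two partners at ωB97M-V/def2-TZVP//B3LYP-D3(BJ)/def2-SVP in the gas phase.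

I go over the top and on toward the ring. I watch the same two distances again, and the energy with them. On the product side, at 74% of the stretch of the path in which the bonds change the electronic energy at B3LYP-D3(BJ)/def2-SVP in the gas phase is 23.0 kcal/mol below the complex of the two partners, with C7-C4 at 1.57 Å (bond order 0.92), C9-C5 at 2.22 Å (0.61).

I want a single mark for each new bond, so that I can place them on one scale. For the dimethyl end, C7-C4 reaches half of its change at 38% of the stretch of the path in which the bonds change. For the aldehyde end, C9-C5 reaches half of its change at 62% of that stretch.

Does the path pause anywhere between these marks? The computed profile says that along the path the bonds change in one stage.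

That leaves the question of sequence, and the answer is that along the path C9-C5 lags behind C7-C4.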